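Bonds made and broken in `C[C:1](=[O:7])/[CH:4]=[C:6](/c1c(F)c(F)c(F)c(F)c1F)[CH3:8]>>C/[C:1]([OH:7])=[CH:4]/[C:6](c1c(F)c(F)c(F)c(F)c1F)=[CH2:8]`: H8-O7 forms and H8-C8 breaks.

The step drawn here, read from left to right, is a [1,5] sigmatropic shift of hydrogen from a methyl group, cis to the carbonyl group, to the oxygen of an enone or enal, giving a dienol.

Left side, for my own later reference: one molecule, an enone, with its carbonyl between C1 and O7 and its alkene between C4 and C6. C8 is the methyl carbon on C6, and H8 is one of its three hydrogens. Right side: again one molecule, the dienol, with the former H8 on O7 as a hydroxyl group and C8 as a methylene end carrying two hydrogens. The atoms to track form a chain: C8, C6, C4, C1, O7, with H8 starting at one end of it and finishing at the other.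

The drawing also shows the heavy-atom bonds changing. C1-O7 drops to a single bond. C4-C1 rises to a double bond. C6-C4 drops to a single bond. C8-C6 rises to a double bond.

Now the substituents on the reacting atoms. C1 bears a methyl group of its own, separate from the one containing C8. C4 bears one hydrogen. C6 bears a pentafluorophenyl ring, with fluorine at both ortho positions, both meta positions and the para position. In the dienol as drawn, O7 and C6 are cis across the C4-C1 double bond, and the methyl group on C1 is trans to C6.

Each reaction energy is the difference between the reactant and the product, each at its lowest located minimum: what the product side has, less what the reactant side has; a single level serves throughout, B3LYP-D3(BJ)/def2-SVP in the gas phase, for geometries and harmonic frequencies too; the class is one in which one molecule becomes another.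

This step's reaction energy is 10.6 kcal/mol in electronic energy and 11.3 kcal/mol with zero-point energy: a correction of +0.7 kcal/mol.

The correction is a change in zero-point energy, the energy that every vibration keeps even at absolute zero: no molecule is gained or lost here, so the correction reflects stiffer or softer vibrations, not more or fewer of them.

For the 14,077 computed steps of whatever class in which one molecule becomes another, the largest with 26 non-hydrogen atoms, the median correction is 0.0 kcal/mol, four in five from -0.9 kcal/mol to +1.8 kcal/mol; without a class to go by, the estimate is the electronic reaction energy itself, give or take 1.8 kcal/mol.

Among 153 counted steps of this class the median correction is +0.8 kcal/mol; +0.5 kcal/mol to +1.0 kcal/mol holds four in five; this step's own correction lies inside that range.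

The finer rule puts the reaction energy with zero-point energy of a further step of the class at its electronic reaction energy plus 0.8 kcal/mol, margin 0.3 kcal/mol (how far that range reaches from its median); what the margin covers is the correction's spread, not the error of a reaction energy.

This step by the coarser rule: 10.6 kcal/mol unchanged, against 11.3 kcal/mol from the calculation, a gap of 0.7 kcal/mol, inside that rule's margin of 1.8 kcal/mol.

With the class's median instead, 10.6 kcal/mol plus 0.8 kcal/mol makes 11.4 kcal/mol, 0.1 kcal/mol away from the computed 11.3 kcal/mol, inside the class's margin of 0.3 kcal/mol; the nearer estimate is the class's.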